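`COC(OC)/[CH:6]=[CH:3]\[CH:9]=[CH:1]/[CH:7]=[C:2]=O`

A dimethoxymethyl group sits on C6 and a doubly bonded oxygen on C2, the two ends of the six-carbon chain in `COC(OC)/[CH:6]=[CH:3]\[CH:9]=[CH:1]/[CH:7]=[C:2]=O>>COC(OC)[C@@H:6]1[CH:3]=[CH:9][CH:1]=[CH:7][C:2]1=O`. The step drawn here, read from left to right, is a six-electron ring closure of a dienylketene to a cyclohexa-2,4-dienone. In the reactant, C6 bears one hydrogen and the dimethoxymethyl group and is double-bonded to C3. C3 is joined by a single bond to C9, C9 is double-bonded to C1, C1 is joined by a single bond to C7, and C7 is double-bonded to the ketene carbon C2, which bears the oxygen and no hydrogen. C3, C9, C1 and C7 each bear one hydrogen. C2-C6 forms between the two chain ends and closes a six-membered ring. C2-C7 drops to a single bond. C1-C9 drops to a single bond. C3-C6 drops to a single bond. C7-C1 rises to a double bond. C9-C3 rises to a double bond. In the product, C2 is a ring ketone carbon, and C6 is a saturated stereocentre that bears hydrogen and the dimethoxymethyl group. On geometries from B3LYP-D3(BJ)/def2-SVP throughout: electronic energies in the gas phase, with barriers from the reactant at its lowest located minimum. -4.6 kcal/mol: by so much this step's barrier moves from B3LYP/def2-SVP, 19.7 kcal/mol, to B3LYP-D3(BJ)/def2-SVP, 15.1 kcal/mol. Over 115 steps of the class, computed alike, that change has a median of -2.0 kcal/mol; its middle eight tenths run from -3.6 kcal/mol to -1.0 kcal/mol: this step lies under the lower end of that span. The barrier at B3LYP-D3(BJ)/def2-SVP of a next step computed alike is estimated by its barrier at B3LYP/def2-SVP with the class's median added, give or take 1.6 kcal/mol: eight of ten or more of the counted steps lay inside. Taken as it is, this step's barrier at B3LYP/def2-SVP misses the one at B3LYP-D3(BJ)/def2-SVP by 4.6 kcal/mol; the class's median added gives a sum of 17.7 kcal/mol, 2.6 kcal/mol away: outside the allowance. This step is itself among the 115 steps counted.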